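`CC(=O)c1cc[c:9]([O:8]/[C:3](C(F)(F)F)=[N:4]/C)cc1`

C9-N4 forms and C9-O8 breaks, the two bonds to be made and broken: `CC(=O)c1cc[c:9]([O:8]/[C:3](C(F)(F)F)=[N:4]/C)cc1>>CC(=O)c1cc[c:9]([N:4](C)[C:3](C(F)(F)F)=[O:8])cc1`. As drawn, from left to right, this step is a Chapman rearrangement. The reactant is an aryl imidate, and its labelled atoms run as a chain: C9, O8, C3, N4. C9 is a ring carbon, with an acetyl group at the position para to it on the same ring. O8 links C9 to C3 through two single bonds. C3 carries a trifluoromethyl group and a double bond to N4, and N4 carries a methyl group. The product is an amide, and there the labelled atoms run as the chain O8, C3, N4, C9. O8 is a carbonyl oxygen, bonded to C3 alone. N4 has three carbon neighbours: C3, the methyl carbon and the ring carbon C9. C9 leaves O8 and passes to N4. In the unit of O8, C3 and N4, O8-C3 rises to a double bond and C3-N4 drops to a single bond. Both structures are drawn neutral, with no formal charge on any atom. Each barrier stands above the reactant at its lowest located minimum; barriers are told in electronic energy, at B3LYP-D3(BJ)/def2-SVP; a solvent model enters by single points alone, on the geometries optimised in the gas phase. The barrier of this step is 41.8 kcal/mol in the gas phase, 38.9 kcal/mol in a conductor-like polarizable continuum model of acetonitrile: a change of -2.9 kcal/mol. Among the steps counted for the class, 151 in all, this change of medium moves the barrier by -2.1 kcal/mol in the median; -3.5 kcal/mol to -1.1 kcal/mol covers eight of ten steps; this step belongs to those counted and lies within that span. With a further step of the class in view, to get the barrier in the conductor-like model of acetonitrile, take 2.1 kcal/mol off the one in the gas phase, the margin being 1.4 kcal/mol, the span's greatest distance from the median; such a margin leaves the continuum model's own error aside; more than half of the median shift is margin here (1.4 kcal/mol of 2.1 kcal/mol): the direction carries to a further step, the size much less so. Taking this step as the case, 41.8 kcal/mol less 2.1 kcal/mol is 39.7 kcal/mol; the barrier computed in the conductor-like model of acetonitrile is 38.9 kcal/mol; the gap, 0.8 kcal/mol, lies inside the margin; the barrier in the gas phase, left as it is, lies 2.9 kcal/mol from the value computed in the conductor-like model of acetonitrile.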